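Two bonds have to be made in `N#CC[N:3]=[N+:1]=[N-:7].C[C:8]#[C:9]c1ccccc1Cl>>C[c:8]1[n:3](CC#N)[n:1][n:7][c:9]1-c1ccccc1Cl`: N3-C8 and N7-C9. The drawing shows none that has to break. Look at where the new bonds go. N3 is the azide nitrogen that carries the methylene bearing the cyano group, and N7 is the terminal azide nitrogen. C8 carries the methyl group, and C9 carries the chlorinated benzene ring. The product `Cc1c(-c2ccccc2Cl)nnn1CC#N` has a new five-membered ring.

As drawn, from left to right, this step is a 1,3-dipolar cycloaddition of an azide to an alkyne.

What do you want to know next? How high the barrier stands. But which barrier do you mean? In which kind of energy, and counted from where?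

Let us fix our convention: here the level is ωB97M-V/def2-TZVP//B3LYP-D3(BJ)/def2-SVP in the gas phase, energies are told in electronic energy and a barrier is measured from the separated molecules, save where something else is named. On that footing, the calculation gives a barrier of 20.0 kcal/mol above the separated molecules, in electronic energy at ωB97M-V/def2-TZVP//B3LYP-D3(BJ)/def2-SVP in the gas phase.

Now walk up the ladder of energies, one kind at a time. Zero-point energy is the vibrational energy that a molecule keeps even in its lowest vibrational state. Put it in, and you read a barrier of 20.7 kcal/mol above the separated molecules, in electronic energy with zero-point energy at ωB97M-V/def2-TZVP//B3LYP-D3(BJ)/def2-SVP in the gas phase. What about enthalpy? Here the step has a barrier of 20.3 kcal/mol above the separated molecules, in enthalpy at ωB97M-V/def2-TZVP//B3LYP-D3(BJ)/def2-SVP in the gas phase. And free energy? The harmonic treatment brings a barrier of 33.9 kcal/mol above the separated molecules, in free energy (harmonic, 1 atm) at ωB97M-V/def2-TZVP//B3LYP-D3(BJ)/def2-SVP in the gas phase. Give the low modes their own treatment, and you find a barrier of 34.7 kcal/mol above the separated molecules, in free energy (low modes after Grimme, 1 atm) at ωB97M-V/def2-TZVP//B3LYP-D3(BJ)/def2-SVP in the gas phase.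

One more switch remains, the standard state. Return to the harmonic treatment, and the calculation arrives at a barrier of 32.0 kcal/mol above the separated molecules, in free energy (harmonic, 1 M) at ωB97M-V/def2-TZVP//B3LYP-D3(BJ)/def2-SVP in the gas phase. With the low modes treated separately again, the step shows a barrier of 32.8 kcal/mol above the separated molecules, in free energy (low modes after Grimme, 1 M) at ωB97M-V/def2-TZVP//B3LYP-D3(BJ)/def2-SVP in the gas phase.

Now for the zero of the count. Up to here you have started from the separated molecules. The two partners can also form a complex, and you can start there. Counted that way, the step has a barrier of 24.9 kcal/mol above the complex of the two partners, in electronic energy at ωB97M-V/def2-TZVP//B3LYP-D3(BJ)/def2-SVP in the gas phase. Keep the complex as your zero and turn to free energy, and you get a barrier of 27.1 kcal/mol above the complex of the two partners, in free energy (harmonic, 1 M) at ωB97M-V/def2-TZVP//B3LYP-D3(BJ)/def2-SVP in the gas phase.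

How far apart do the two zeros lie? Take the smaller basis for this one question. Counted from the complex of the two partners the barrier in electronic energy at B3LYP-D3(BJ)/def2-SVP in the gas phase is 6.6 kcal/mol higher than counted from the separated molecules. One caution: in a basis of this size each partner borrows the other's basis functions once the two are close, which lowers the complex and the transition state by a few kcal/mol against the separated molecules (basis-set superposition).

Where does the step lead?

The path has a reaction energy of -63.6 kcal/mol between the minima at the two ends of the path, in electronic energy at B3LYP-D3(BJ)/def2-SVP in the gas phase.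

The path has a reaction energy of -66.5 kcal/mol between the minima at the two ends of the path, in electronic energy at ωB97M-V/def2-TZVP//B3LYP-D3(BJ)/def2-SVP in the gas phase.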